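`Cc1ccnc(-c2c(C3CCCCC3)c3ccc(C(N[C:6](C)(C)[C:8](=[O:2])[NH:4][c:1]4ccc(/C=C/C(=O)O)c[cH:3]4)=[O:5])cc3n2C)c1`

Next to the bond C8-N4 sit, on the carbonyl side, the oxygen O2 and the quaternary carbon C6, which bears methyl groups and an indolecarboxamide nitrogen; on the other side sit H4 and an aryl ring, attached through C1, that carries an unsaturated carboxylic acid chain. The oxygen O5 belongs to the indolecarboxamide carbonyl, reached from C6 through that nitrogen. The full structure is `Cc1ccnc(-c2c(C3CCCCC3)c3ccc(C(N[C:6](C)(C)[C:8](=[O:2])[NH:4][c:1]4ccc(/C=C/C(=O)O)c[cH:3]4)=[O:5])cc3n2C)c1`

No bond forms or breaks: this is a rotation about the carbon-nitrogen bond of an N-aryl amide. The moving part is C8-N4, and the molecule ends as it began in its bonds. The source is the neural network potential OrbMol v2. C1 and H4 trade places: C1 is on the side of O2 in the form it leaves, H4 in the form it reaches.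

The forecaster reads the start as the ordinary secondary amide, with the ring on the oxygen side and H4 aimed toward C6. The end looks costly, for a simple anilide pays only a little for this form, while here the ring is pushed against the methyl groups and the substituted nitrogen on C6 and must twist out of the amide plane, giving up some conjugation. The forecaster also credits the start with a hydrogen bond from H4 to the indolecarboxamide oxygen O5, strong in the gas phase and lost on rotation. For the barrier, the reasoning is that turning breaks the donation of the nitrogen lone pair into the carbonyl, and that an aryl group competes for that pair and partly recovers it at the saddle, placing an anilide below an alkyl amide. Strain at C6 seems to pull the barrier down and loss of the hydrogen bond to push it up, and the forecaster takes these as roughly offsetting. At the saddle, the picture is of C8-N4 giving up its partial double bond and approaching a single bond, with the nitrogen pyramidalized.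

Numbers mean electronic energy, gas phase, with barriers from the start. The calculation locates a saddle point 18.3 kcal/mol above the start. Only one starting conformer was followed. For the barrier the guess was 17.0 kcal/mol, 1.3 kcal/mol too low. Counted from the start, the final form is 9.8 kcal/mol higher, which leaves 8.5 kcal/mol for the reverse step. For end minus start the guess was 6.0 kcal/mol, 3.8 kcal/mol too low.

In the form it leaves the dihedral angle O2-C8-N4-H4 is about 180°, at the transition state 72°, in the form it reaches about 0°. In the form it leaves the torsion O2-C8-N4-C1 is about 0°, at the transition state -60°, in the form it reaches about -155°. At the transition state C1 and H4 straddle the carbonyl plane and lean toward O2. C8-N4 goes from 1.36 Å in the form it leaves to 1.45 Å at the transition state and to 1.37 Å in the form it reaches. For the axis at the saddle point the guess was 1.44 Å, 0.01 Å too short. The total of the bond angles around N4 is 360° in the form it leaves, about 340° at the transition state and 355° in the form it reaches. The bond can also turn with the nitrogen pyramid inverted; that saddle point was not computed. In the form it leaves C8-O2 is 1.22 Å, at the transition state 1.20 Å, in the form it reaches 1.22 Å, and in the form it leaves C8-C6 is 1.55 Å, at the transition state 1.54 Å, in the form it reaches 1.55 Å. The contact H4···O5 goes from 1.8 Å in the form it leaves to 4.8 Å at the transition state and to 4.0 Å in the form it reaches. A turn about C6-C8 comes with the motion, and a turn about N4-C1 comes with the motion. In the form it leaves the departure from flat about N4-C1 is about 5°, at the transition state about 30°, in the form it reaches about 50°. The potential's model is ωB97M-V/def2-TZVPD.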